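If `O=C=CCl` and `CC(C)(C)CC=O` can close to two lactones through the very same bonds, what tells the two paths apart at their transition states?

Before any answer, the structures need a careful reading, atom by atom. In the ketene `O=[C:1]=[CH:2]Cl`, C1 carries the oxygen, and C2 carries the chlorine and a hydrogen. In the aldehyde `CC(C)(C)C[CH:7]=[O:6]`, C7 is the carbonyl carbon and O6 is its oxygen, and a methylene bearing a tert-butyl group stands on C7. The trans lactone path is `O=[C:1]=[CH:2]Cl.CC(C)(C)C[CH:7]=[O:6]>>CC(C)(C)C[C@H:7]1[C@H:2](Cl)[C:1](=O)[O:6]1`, and the cis lactone path is `O=[C:1]=[CH:2]Cl.CC(C)(C)C[CH:7]=[O:6]>>CC(C)(C)C[C@H:7]1[C@@H:2](Cl)[C:1](=O)[O:6]1`. On both paths C2-C7 forms and C1-O6 forms. C2-C1 drops to a single bond, and C7-O6 drops to a single bond. Each product, `CC(C)(C)C[C@@H:7]1[O:6][C:1](=O)[C@H:2]1Cl` and `CC(C)(C)C[C@@H:7]1[O:6][C:1](=O)[C@@H:2]1Cl`, holds a four-membered ring. As drawn, the two share their configuration at C7 and have opposite configurations at C2. The fork lies at that one centre: the list of changing bonds is shared, and the paths go by the names trans lactone and cis lactone.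

A name alone settles nothing about energy, and a sceptic wants each claim tied to something the calculation supplies. Three things have to be known. How far has a new bond come at each transition state? How high is each barrier? And what differs between the two saddle points?

A claim about progress needs a definition, and here by bond order is meant the Wiberg bond order in the IAO basis, at B3LYP-D3(BJ)/def2-SVP. How far has the new carbon-oxygen bond come on the trans lactone path? C1-O6 has made 50% of its change in bond order at the transition state of the trans lactone path. The same question goes to the cis lactone path. C1-O6 has made 42% of its change in bond order at the transition state of the cis lactone path.

These shares describe the saddle points, and they say nothing yet about height. Heights need a convention of their own: the level is ωB97M-V/def2-TZVP//B3LYP-D3(BJ)/def2-SVP in the gas phase and the energies are given in electronic energy, unless something else is named; a barrier is counted from the separated molecules. Now the barriers themselves. Going from the trans lactone path to the cis lactone path raises the barrier in electronic energy above the separated molecules at ωB97M-V/def2-TZVP//B3LYP-D3(BJ)/def2-SVP in the gas phase by 1.6 kcal/mol, from 15.7 kcal/mol to 17.3 kcal/mol. For the verdict, the trans lactone path is favoured over the cis lactone path, of the paths computed.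

Do the two products differ in energy as well? The reaction energy in electronic energy between the separate, relaxed molecules of the two sides at ωB97M-V/def2-TZVP//B3LYP-D3(BJ)/def2-SVP in the gas phase on the trans lactone path, -39.3 kcal/mol, and that on the cis lactone path, -38.5 kcal/mol, are about the same.

Back to the opening question, and to the saddle points. Where along its path does each one stand? The transition state is early in both paths. How do the two new bonds compare across the paths? The two paths are about the same in the mean share of their change in bond order that the two forming bonds have made and the share of its change in bond order that C2-C7 has made, all at the transition state. What, then, differs between the paths? The share of its change in bond order that C1-O6 has made at the transition state of the trans lactone path, 50%, is larger than that at the transition state of the cis lactone path, 42%. And the balance between the two forming bonds? The synchronicity at the transition state of the trans lactone path, 0.68, is smaller than that at the transition state of the cis lactone path, 0.76.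

A sceptic asks one thing more: does the gap hang on the method that produced the geometries? The barrier in electronic energy above the separated molecules at B3LYP-D3(BJ)/def2-SVP in the gas phase on the trans lactone path, 10.8 kcal/mol, is lower than that on the cis lactone path, 12.6 kcal/mol.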